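Notes to self on the ketene plus N-hydroxy enamine step. The forecaster saw the two drawn molecules, the product, the bonds that change, the level and the medium. It saw no energy, no length, no bond order.

What the drawings say: partner A is `[CH2:7]=[C:4]=[O:5]`, which bears H7, C4, O5 and C7, and partner B is `[CH2:9]=[CH:2]N(C)O`, which bears C2 and C9. The labelled reaction is `[CH2:7]=[C:4]=[O:5].CN(O)[CH:2]=[CH2:9]>>CN(O)[CH2:2][CH2:9][O:5][C:4]#[CH:7]`. H7 leaves C7 and goes to C2, so C7-H7 breaks and C2-H7 forms. The oxygen O5 attaches to the methylene end of partner B, so C9-O5 forms. The product `[CH:7]#[C:4][O:5][CH2:9][CH2:2]N(C)O` has an ether oxygen with a carbon-carbon triple bond on one side and a two-carbon chain to nitrogen on the other. The reacting atoms H7, C7, C4, O5, C9 and C2 close a ring of six atoms at the transition state.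

Now the reasoning from the structures alone. The forecaster reasoned that trading the two double bonds for an ether link, a bond to hydrogen and the third part of a triple bond should cost energy. It reasoned that an energy-costing step should have a late transition state. The forecaster argued that the polarity of the partners would be mismatched. It thought that nitrogen would push electron density onto C9, so that O5 would have to bond to a carbon that would rather donate. It also thought that H7 would have to leave a ketene carbon already rich in electrons. From both arguments the forecaster expected a demanding barrier. For the geometry it pictured a new bond to hydrogen that should already be fairly short, and it expected the carbon-oxygen contact to be still long but engaged.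

On to the calculation, geometry at the saddle point to begin with. The optimised structure has C2-H7 measuring 1.27 Å at the transition state, against C2-H7 measuring 1.10 Å at the product end of the path. The blind forecast of 1.35 Å for C2-H7 at the transition state is 0.08 Å longer than the calculated value and counts as a hit. The second forming contact comes out as C9-O5 measuring 2.06 Å, and the finished bond is C9-O5 measuring 1.45 Å at the product end of the path. On this distance, the blind forecast of 1.85 Å for C9-O5 at the transition state is 0.21 Å shorter than the calculated value. For the bond being given up the calculation finds C7-H7 measuring 1.58 Å.

How far have the bonds come? A convention for later: by bond order is meant the Wiberg bond order in the IAO basis, by charge the IAO charge, at B3LYP-D3(BJ)/def2-SVP. In those terms C2-H7 has covered 63% of the way to its product bond order at the transition state, and C9-O5 has covered 40% of the way to its product bond order. For the breaking bond, C7-H7 has covered 72% of the way to its product bond order. Also worth noting: on average the three forming and breaking bonds stand at 58% of their change in bond order. As to where that places the saddle point on the path, the blind forecast that the transition state would be late does not hold: the transition state is central.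

Energy goes at the end. Convention again: barriers are counted from the separated molecules; unless something else is named they are given in electronic energy, in the gas phase, at M06-2X/def2-TZVP//B3LYP-D3(BJ)/def2-SVP. At the geometry level itself, the 62.1 kcal/mol of electronic energy to distort partner A, the 23.7 kcal/mol of electronic energy to distort partner B and the electronic interaction energy of -34.3 kcal/mol between them add up to the barrier of 51.5 kcal/mol in electronic energy above the separated molecules at B3LYP-D3(BJ)/def2-SVP in the gas phase. The single point on that geometry yields a 56.2 kcal/mol barrier in electronic energy above the separated molecules at M06-2X/def2-TZVP//B3LYP-D3(BJ)/def2-SVP in the gas phase. The blind forecast of 48.0 kcal/mol for the barrier in electronic energy above the separated molecules at M06-2X/def2-TZVP//B3LYP-D3(BJ)/def2-SVP in the gas phase lies 8.2 kcal/mol under the calculated value.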